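What did the forecaster have in front of it? The two structures, the bonds that change, the method. No energy and no length from any calculation. I start from the same place.

The reactant is `C[n:2]1[n:5][c:3]([CH3:4])[cH:1][cH:8]1`, a ring of five atoms with two nitrogens side by side. The product is `C[N:2]=[CH:8][CH:1]=[C:3]=[N:5][CH3:4]`, an open chain. I read off the changes. N2-N5 breaks, and that opens the ring. C3-C4 breaks and C4-N5 forms, so the methyl carbon C4 moves from C3 to the neighbouring nitrogen N5. The reacting atoms form a ring of six atoms at the saddle point.

Now the forecaster's reasoning. The forecaster reasoned that nothing in the reactant helps this step. It reasoned, mistakenly, that the nitrogen lone pairs are tied up in the ring's sextet (only the pair on N2 is, while the pair on N5 lies in the ring plane), and it thought a methyl group a poor migrating group. It reasoned that the ring's special stability would be given up while two bonds are cut at once, so the barrier should be very high. The forecaster judged the open chain much less stable than the ring, so the transition state should look like the product. The bond between the two nitrogens should then be clearly stretched. The migrating carbon should already sit close to N5, though it should still be longer than a finished bond.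

I go through the items one at a time. I take the geometry before anything else. What does the migrating methyl look like at the saddle point? The optimised structure has C4-N5 measuring 1.89 Å at the transition state, on the way to C4-N5 measuring 1.45 Å at the product end of the path. On that distance, the blind forecast of 1.95 Å for C4-N5 at the transition state was 0.06 Å too long, which counts as a hit. The bond it leaves is next, with C3-C4 measuring 1.50 Å at the reactant end of the path and then C3-C4 measuring 1.66 Å at the transition state.

Then the ring opening. The starting point is N2-N5 measuring 1.34 Å at the reactant end of the path. At the top of the path I find N2-N5 measuring 3.03 Å at the transition state. The forecast of 2.10 Å for N2-N5 was 0.93 Å too short.

How far has each bond come? A convention is needed here: charges are IAO charges and bond orders are Wiberg bond orders in the IAO basis. In these terms N2-N5 has made 96% of its change in bond order at the transition state. For the methyl shift, C4-N5 has made 41% of its change in bond order, and C3-C4 has made 38% of its change in bond order. As for the sequence, along the path C4-N5 lags behind N2-N5, and along the path C4-N5 and C3-C4 change together. Still, along the path the bonds change in one stage. I commit to the average as the yardstick: the three forming and breaking bonds have made 58% of their change in bond order on average at the transition state. For the place of the saddle point on the path, the blind forecast that the transition state would be late does not hold: the transition state is central.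

The motion at the top is checked by a single imaginary frequency of 267i cm-1. Within that mode, N2-N5 makes up 48% of the stretching of the three forming and breaking bonds in the imaginary mode, and C4-N5 makes up 37% of the stretching of the three forming and breaking bonds in the imaginary mode.

Only the energies are left. The convention comes in here: the level is B3LYP-D3(BJ)/def2-SVP in the gas phase and the energies are given in electronic energy, unless something else is named; a barrier is counted from the minimum at the reactant end of the path. The two ends of the path are separated by a reaction energy in electronic energy between the minima at the two ends of the path at B3LYP-D3(BJ)/def2-SVP in the gas phase that comes to 36.1 kcal/mol. The climb itself comes out as a 95.4 kcal/mol barrier in electronic energy above the minimum at the reactant end of the path at B3LYP-D3(BJ)/def2-SVP in the gas phase. Against that number, the blind forecast of 82.0 kcal/mol for the barrier in electronic energy above the minimum at the reactant end of the path at B3LYP-D3(BJ)/def2-SVP in the gas phase was 13.4 kcal/mol too low.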